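In `CC(=O)O/[CH:2]=[CH:1]/[CH:3]=[CH2:8].FC(F)[CH:4]=[O:9]>>CC(=O)O[C@@H:2]1[CH:1]=[CH:3][CH2:8][O:9][C@@H:4]1C(F)F` the diene `[CH2:8]=[CH:3]/[CH:1]=[CH:2]/OC(C)=O` carries an acetoxy group on C2, one of its two ends, and the aldehyde `[O:9]=[CH:4]C(F)F` carries a difluoromethyl group on its carbonyl carbon C4. The other member keeps the same diene and takes the aldehyde `[O:9]=[CH:4]c1ccccc1Cl`, with a 2-chlorophenyl group on C4. The change sits directly on C4, an atom that gains a bond. Two bonds form, C2-C4 and C8-O9, and they close a ring. Within that ring C1-C3 rises to a double bond, while C2-C1, C3-C8 and C4-O9 each drop to a single bond.

The forecaster reasoned that the barrier should fall as the aldehyde becomes more electrophilic at C4. The difluoromethyl group was expected to pull electron density out of the carbonyl and to have no conjugation to give up. The 2-chlorophenyl ring was expected to stabilise the aldehyde by conjugation, and that conjugation should be lost as C4 becomes tetrahedral. The forecaster judged the aryl group to be less activating than the two fluorines. The forecaster concluded that the difluoromethyl member would have the lower barrier, and it guessed a figure for the gap.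

Unless something else is named, barriers are counted from the separated molecules and given in electronic energy, in the gas phase, at ωB97M-V/def2-TZVP//B3LYP-D3(BJ)/def2-SVP. The blind forecast that the difluoromethyl member would have the lower barrier holds: the barrier in electronic energy above the separated molecules at ωB97M-V/def2-TZVP//B3LYP-D3(BJ)/def2-SVP in the gas phase for the difluoromethyl member, 20.4 kcal/mol, is lower than that for the 2-chlorophenyl member, 23.1 kcal/mol. In the calculation, the barrier in electronic energy above the separated molecules at ωB97M-V/def2-TZVP//B3LYP-D3(BJ)/def2-SVP in the gas phase of the difluoromethyl member lies 2.7 kcal/mol below that of the 2-chlorophenyl member. As to the size of that gap, the blind forecast of 5.0 kcal/mol for the gap by which the difluoromethyl member would lie below the other, both barriers taken in electronic energy above the separated molecules at ωB97M-V/def2-TZVP//B3LYP-D3(BJ)/def2-SVP in the gas phase, came out 2.3 kcal/mol too large.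

The position of the saddle point on the path is the place to begin. The transition state is central in both members. The bond to ask about next is C2-C4, which ends on the carbon that carries the varied group. C2-C4 at the transition state of the 2-chlorophenyl member, 2.16 Å, is longer than that bond at the transition state of the difluoromethyl member, 2.09 Å. By bond order is meant the Wiberg bond order in the IAO basis, at B3LYP-D3(BJ)/def2-SVP. The share of its change in bond order that C2-C4 has made at the transition state of the 2-chlorophenyl member, 42%, and that at the transition state of the difluoromethyl member, 44%, are about the same. The other new bond is C8-O9, between the methylene end of the diene and the carbonyl oxygen. C8-O9 at the transition state of the 2-chlorophenyl member, 1.88 Å, is shorter than that bond at the transition state of the difluoromethyl member, 2.01 Å. The share of its change in bond order that C8-O9 has made at the transition state of the difluoromethyl member, 37%, is smaller than that at the transition state of the 2-chlorophenyl member, 49%.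

The step ends in the ring of the product, drawn as `CC(=O)O[C@@H]1C=CCO[C@@H]1C(F)F` for the difluoromethyl member and `CC(=O)O[C@H]1C=CCO[C@H]1c1ccccc1Cl` for the 2-chlorophenyl member. The reaction energy in electronic energy between the separate, relaxed molecules of the two sides at ωB97M-V/def2-TZVP//B3LYP-D3(BJ)/def2-SVP in the gas phase for the 2-chlorophenyl member, -26.7 kcal/mol, is higher than that for the difluoromethyl member, -33.2 kcal/mol.

How does the C8-O9 distance at the transition state go with the barrier in this pair?

In this pair the lower barrier in electronic energy above the separated molecules at ωB97M-V/def2-TZVP//B3LYP-D3(BJ)/def2-SVP in the gas phase goes with the longer C8-O9 distance at the transition state.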